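A dioxolanyl group stands on one bridgehead carbon, and a cyano group stands on each carbon of the neighbouring alkene bridge, in the reaction `N#C[C:7]1=[C:3](C#N)[C@@:2]2(C3OCCO3)[CH:9]=[CH:10][C@@H:4]1[CH2:1][CH2:5]2>>N#C[c:7]1[c:3](C#N)[c:2](C2OCCO2)[cH:9][cH:10][cH:4]1.[CH2:1]=[CH2:5]`.

The step drawn here, read from left to right, is a retro-Diels-Alder loss of an alkene from a bicyclooctadiene to an arene.

The reactant `N#C[C:7]1=[C:3](C#N)[C@@:2]2(C3OCCO3)[CH:9]=[CH:10][C@@H:4]1[CH2:1][CH2:5]2` has two bridgehead carbons, C2 and C4, joined by three bridges of two carbons each. The first bridge holds the double bond C3-C7: C3 is bonded to C2, C7 is bonded to C4, and each bears a cyano group. The second bridge holds the double bond C10-C9: C9 is bonded to C2, C10 is bonded to C4, and each bears one hydrogen. The third bridge is saturated and consists of the two methylene groups C1 and C5, with C5 bonded to C2 and C1 bonded to C4. Bridgehead C2 carries the dioxolanyl group through the ring carbon that lies between the two oxygens, while bridgehead C4 carries one hydrogen.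

Two bonds break, C2-C5 and C4-C1, and these are the two links of the saturated bridge to the bridgeheads. No new bond arises between atoms that were apart in the reactant. C1-C5 rises to a double bond in the departing ethene, `C=C`. The six-membered ring made up of the other two bridges and both bridgeheads becomes the benzene ring of `N#C[c:7]1[cH:4][cH:10][cH:9][c:2](C2OCCO2)[c:3]1C#N`. C2-C3, C2-C9, C7-C4 and C4-C10 gain double-bond character, and all six ring bonds are now drawn alike, with C3-C7 and C10-C9 among them.

Barriers from the reactant at its lowest located minimum, in electronic energy, in the gas phase, on geometries optimised at B3LYP-D3(BJ)/def2-SVP.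

The barrier of this step: 31.2 kcal/mol at B3LYP-D3(BJ)/def2-SVP; 28.4 kcal/mol at B3LYP-D3(BJ)/def2-TZVP; the move, -2.8 kcal/mol.

The 78 steps of its class computed alike show -2.5 kcal/mol in the median for that change, eight of ten between -2.8 kcal/mol and -2.1 kcal/mol: this step lies at the lower edge of that span.

The barrier at B3LYP-D3(BJ)/def2-SVP with the class's median added came within 0.4 kcal/mol of the barrier at B3LYP-D3(BJ)/def2-TZVP in eight of ten or more of these steps: allow for as much on a next step of the class.

Held against this step: the sum, 28.7 kcal/mol, lies 0.3 kcal/mol from the barrier at B3LYP-D3(BJ)/def2-TZVP, 28.4 kcal/mol: inside the allowance. On the same geometries the more reliable ωB97M-V/def2-TZVP gives this step a barrier of 37.7 kcal/mol.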